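Look at what our forecaster had in hand: the drawn structures and the bonds that change, and no number from the calculation at all. Here is the step: `c1(ccc(O)cc1)C1=[CH:4][C:5](=[CH2:2])c2c(cc(cc2O1)O[C@H]1[C@H](O[C@H]2[C@H](O)[C@H](O)[C@@H](O)[C@@H](O2)C)[C@H]([C@@H]([C@@H](CO)O1)O)O)O.C[CH:3]C>>[C@H]1(O)[C@@H]([C@H]([C@@H](O[C@@H]1CO)Oc1cc2OC(=[CH:4][C:5](c2c(c1)O)[CH2:2][CH:3](C)C)c1ccc(O)cc1)O[C@H]1[C@H](O)[C@H](O)[C@@H](O)[C@@H](O1)C)O`

The drawing shows an addition of a carbon radical to the unsubstituted end of a vinyl arene.

Read it with me. In the substrate, C2 is the methylene carbon, double-bonded to the ring carbon C5, and C5 is bonded to C4. C3 is the radical carbon of the isopropyl radical, and it carries two methyl groups. C2-C3 forms and C2-C5 falls to a single bond. In the product, the unpaired electron is drawn on C5.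

What did the forecaster make of this? It reasoned that a stronger sigma bond would replace the pi bond. It expected the resulting radical on C5 to be highly delocalized. The forecaster concluded that the step should be strongly exothermic.

How high a barrier, then? The forecaster judged the methylene unit electron-rich and the isopropyl radical nucleophilic, so it expected little charge-transfer help. That lack of help should keep the barrier from vanishing. The forecaster reasoned that the large driving force would lower the barrier somewhat. Dispersion contacts between the radical and the flat substrate should be partly lost at the saddle point, and the forecaster thought that would add a little.

And the geometry? The forecaster reasoned that so exothermic a step would have an early transition state. It concluded that the forming C2-C3 bond should be long there.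

Now you open the calculation. Energies are gas-phase electronic energy, measured from the partners' complex. The neural network potential OrbMol v2 gave both energies and geometries.

Take the height of the step, since you asked about it first. The computation shows a barrier that comes to 6.4 kcal/mol. The blind guess of 5.5 kcal/mol for the barrier lies 0.9 kcal/mol under the calculated value. One arrangement and conformer of the partners was followed, and a lower one may exist.

What about the energy balance of the step? You can read a reaction energy that comes to -36.8 kcal/mol from start to end of the path.

Turn now to the bonds, beginning with the old double bond. Its three pictures show C2-C5 measuring 1.34 Å at the path's reactant end, a C2-C5 distance of 1.36 Å at the transition state and a C2-C5 distance of 1.50 Å at the path's end.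

And its neighbour in the ring? Here you find C5-C4 at 1.46 Å at the reactant end of the path, a C5-C4 distance of 1.45 Å at the saddle point and a C5-C4 distance of 1.39 Å at the product end of the path.

That leaves the new bond. The optimised structures have a C2-C3 length of 1.55 Å at the product end and a C2-C3 distance of 2.44 Å at the saddle. The forecast of 2.37 Å for C2-C3 is 0.07 Å shorter than the calculated value. The potential was built to copy ωB97M-V with def2-TZVPD.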